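The bonds that have to be made and broken, each between labelled atoms, are read from the reaction as drawn: `C[N+:6](=[CH2:2])[N-:9]C(=O)c1ccccc1.CS[C:5]#[CH:3]>>CS[C:5]1=[CH:3][N:9](C(=O)c2ccccc2)[N:6](C)[CH2:2]1`. As drawn, from left to right, this step is a 1,3-dipolar cycloaddition of an azomethine imine to an alkyne. On the left stands `[CH2:2]=[N+:6](C)[N-:9]C(=O)c1ccccc1`, a neutral molecule that carries two formal charges. Its reacting unit of three atoms runs from the methylene carbon C2 through N6 to N9. C2 is double-bonded to N6, which bears the positive charge and a methyl group, and N9 bears the negative charge and a benzoyl group. The partner, `[CH:3]#[C:5]SC`, is a terminal alkyne: its triple bond C5-C3 has a hydrogen at C3 and a methylthio group at C5. On the right stands one molecule, `CS[C:5]1=[CH:3][N:9](C(=O)c2ccccc2)[N:6](C)[CH2:2]1`, which has no formal charges and contains a five-membered ring with the two nitrogen atoms side by side. Two bonds form, and each joins one reactant to the other. C2-C5 forms between the methylene carbon and the sulfur-bearing alkyne carbon. N9-C3 forms between the benzoyl-bearing nitrogen and the hydrogen-bearing alkyne carbon. No bond between the reacting atoms is lost outright, and two of them change their drawn order. C2-N6 drops to a single bond. C5-C3 drops to a double bond, which lies within the new ring. The two reaction energies told here are taken between the separate, relaxed molecules of the two sides, as the product side's energy less the reactant side's; in this class two molecules become one; energies, geometries and harmonic frequencies alike come from B3LYP-D3(BJ)/def2-SVP, gas phase; 298.15 K, every species an ideal gas at 1 atm. This step has an electronic reaction energy of -63.1 kcal/mol; in free energy it stands at -45.3 kcal/mol: a correction of +17.8 kcal/mol. By itself the entropy term is +14.4 kcal/mol: of two molecules' translation and rotation only one molecule's is left in the product; the remaining +3.4 kcal/mol of the correction comes from zero-point energy and thermal enthalpy. Class aside, over 22,021 computed steps in which two molecules become one, none larger than 28 non-hydrogen atoms, the middle one of the corrections is +18.1 kcal/mol; four in five stay between +16.1 kcal/mol and +19.7 kcal/mol; where no class is known, add 18.1 kcal/mol to the electronic reaction energy and keep a margin of 2.0 kcal/mol. The margin is too narrow for some kinds of joining, though, whose correction is only about 15 kcal/mol. Within the class, over 137 counted steps, the correction has its median at +18.1 kcal/mol; +16.6 kcal/mol to +19.4 kcal/mol holds four of five; the step told here stands inside that range. To estimate the reaction energy in free energy of a further step of this class, add 18.1 kcal/mol to its electronic reaction energy and allow 1.5 kcal/mol, that range's farthest reach from its median; both margins are on the correction between the two kinds of energy, neither on the level's own error. For this step the coarser estimate is -45.0 kcal/mol, the computed value -45.3 kcal/mol: 0.3 kcal/mol away, inside the coarser rule's margin of 2.0 kcal/mol. The class's rule on this step: -63.1 kcal/mol plus 18.1 kcal/mol gives -45.0 kcal/mol, 0.3 kcal/mol from the computed -45.3 kcal/mol, inside the class's margin of 1.5 kcal/mol; on this step neither rule is the closer.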